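`C[Si](C)(C)C[C:3]1=[CH:9][CH2:5][N:2]=[N:1][C@H:7]1C>>C[Si](C)(C)C/[C:3](=[CH:7]/C)[CH:9]=[CH2:5].[N:1]#[N:2]`

`C[C@H:7]1[N:1]=[N:2][CH2:5][CH:9]=[C:3]1C(F)(F)F>>C/[CH:7]=[C:3](/C(F)(F)F)[CH:9]=[CH2:5].[N:1]#[N:2]`

One class holds both reactions shown: taken from left to right as drawn, either one is a retro-Diels-Alder loss of dinitrogen from a 3,6-dihydropyridazine to a diene.

The (trimethylsilyl)methyl member and the trifluoromethyl member have the same kind of left-hand side: one six-membered ring, running through C3, C9, C5, N2, N1 and C7 and closing back on C3, with a methyl group on C7. Each right-hand side holds two molecules: dinitrogen, made up of N1 and N2, and an open-chain diene whose four-carbon backbone runs C7, C3, C9, C5. Two bonds of the left-hand side are gone on the right-hand side: C7-N1 and C5-N2. With them the ring is open. C7-C3 rises to a double bond, and so does C9-C5, while C3-C9 drops to a single bond. N2-N1, a double bond on the left-hand side, is a triple bond on the right-hand side. The one group that is changed is the substituent on C3: the (trimethylsilyl)methyl group in one member, the trifluoromethyl group in the other. On the left-hand side it stands on a ring carbon that is next to C7, the atom that carries N1. On the right-hand side it stands on the same carbon, now an inner carbon of the diene, between C7 and C9.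

The structures of reactants and products were optimised once, in the gas phase, and both media use them; lower means further towards the negative; at 1.0 kcal/mol or less apart, two reaction energies are too close to call; either member's reaction energy is a difference between the separate, relaxed molecules of the two sides: right-hand side less left-hand side; only the medium changes; the reaction energies stay electronic and at B3LYP-D3(BJ)/def2-SVP. Taken in the gas phase, the reaction energy is -29.3 kcal/mol in the (trimethylsilyl)methyl member's case and -30.3 kcal/mol in the trifluoromethyl member's; the two differ by 1.0 kcal/mol: too close to call. In a conductor-like polarizable continuum model of acetonitrile the (trimethylsilyl)methyl member shows a reaction energy of -25.9 kcal/mol, the trifluoromethyl member one of -27.4 kcal/mol, so that the trifluoromethyl member lies 1.5 kcal/mol lower. The difference, the trifluoromethyl member's reaction energy less the (trimethylsilyl)methyl member's, is itself a reaction energy: that of a formal exchange, the trifluoromethyl member's reaction run forwards and the (trimethylsilyl)methyl member's run backwards. On going from the gas phase to the conductor-like model of acetonitrile the reaction energy of the (trimethylsilyl)methyl member shifts by +3.4 kcal/mol, the one of the trifluoromethyl member by +2.9 kcal/mol; the difference between the two changes by 0.5 kcal/mol, from -1.0 kcal/mol to -1.5 kcal/mol. The count for this class covers 315 pairs built from 253 reactions: this change of medium shifts a reaction energy by 3.2 kcal/mol and the difference within a pair by 0.4 kcal/mol, median sizes; in eight pairs out of ten the difference changes by at most 0.8 kcal/mol; of 240 pairs with a lower member in the gas phase, that member is still the lower in the conductor-like model of acetonitrile in 221, the other one in 1, and the call is too close in 18; this pair is one of the pairs counted for the class. For one more pair from the class, no correction is applied: the difference in the gas phase is taken over in the conductor-like model of acetonitrile, and eight times out of ten that misses by 0.8 kcal/mol or less; the ranking is kept in 221 of 240 ranked pairs; single reaction energies are shifted at least twice as much, 3.2 kcal/mol against 0.4 kcal/mol in the median; the counts compare one setting with the other and give no verdict on the continuum model. This pair's own difference changes by 0.5 kcal/mol between the two settings, within the rule's 0.8 kcal/mol; in the gas phase no lower member can be named, while in the conductor-like model of acetonitrile the trifluoromethyl member lies lower.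

How often such an estimate holds was counted on some computed cases of the class; for further cases it may hold less often.

The gas-phase reaction energies are better taken from ωB97M-V/def2-TZVP, which on the same geometries gives -33.8 kcal/mol for the (trimethylsilyl)methyl member and -35.4 kcal/mol for the trifluoromethyl member.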